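I start with what is drawn. The reactant is `C[CH:9]1[NH:1][CH2:5][CH:7](N)[CH2:4]1`, a saturated ring of five atoms: N1, C5, C7, C4 and C9. C9 carries a methyl group and is bonded to N1. C7 carries an amino group and lies between C5 and C4. C5 and C4 are plain methylene positions.

The products are `C[CH-:9][NH+:1]=[CH2:5]` and `N[CH:7]=[CH2:4]`. I compare them with the ring. C9-C4 breaks. C7-C5 breaks. No new bond forms. The three-atom piece keeps C9, N1 and C5, drawn with a negative charge on C9 and a positive charge on N1, and N1-C5 rises to a double bond. The two-atom piece keeps C7 and C4, and C7-C4 rises to a double bond.

What would one expect from the structures alone? The forecaster reasoned that two carbon-carbon single bonds are given up and that only new pi bonding pays for them. It reasoned that the charged three-atom fragment would be high in energy, so the ring opening should face a large barrier. The forecaster argued that nothing would screen the separated charges without a surrounding medium.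

On the sequence, the forecaster thought that stretching C7-C5 would be helped by the lone pair on N1 and by the amino group on C7. It reasoned that stretching C9-C4 would leave a carbanion-like C9 next to a methyl group and a C4 with no helping group. The forecaster therefore expected C7-C5 to run ahead of C9-C4. It still expected a single stage through one transition state. The forecaster concluded that such a costly step should have a late transition state.

Now I walk the path. I fix my conventions here: unless something else is named, an energy here is an electronic energy at B3LYP-D3(BJ)/def2-SVP in the gas phase, and a barrier is counted from the minimum at the reactant end of the path. One more definition: by bond order is meant the Wiberg bond order in the IAO basis.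

I look at the two ring bonds at a point close to the reactant end. The calculation gives that at 25% of the stretch of the path in which the bonds change the electronic energy at B3LYP-D3(BJ)/def2-SVP in the gas phase is 41.3 kcal/mol above the minimum at the reactant end of the path, with C9-C4 at 2.00 Å (bond order 0.77), C7-C5 at 2.00 Å (0.74).

Next I ask where the top lies. In the calculation the transition state comes at 60% of the stretch of the path in which the bonds change. The climb comes out as a 62.8 kcal/mol barrier in electronic energy above the minimum at the reactant end of the path at B3LYP-D3(BJ)/def2-SVP in the gas phase. A second treatment on the same geometries gives a 73.3 kcal/mol barrier in electronic energy above the minimum at the reactant end of the path at ωB97M-V/def2-TZVP//B3LYP-D3(BJ)/def2-SVP in the gas phase. On the height: the blind forecast of 63.0 kcal/mol for the barrier in electronic energy above the minimum at the reactant end of the path at B3LYP-D3(BJ)/def2-SVP in the gas phase came out 0.2 kcal/mol too high, which counts as a hit.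

On the position of the top: the blind forecast that the transition state would be late holds: judged by how far the bond changes have come, the transition state is late.

Which of the two breaking bonds moves first? I check each on its own. The calculation finds that C9-C4 reaches half of its change at 45% of the stretch of the path in which the bonds change. It also finds that C7-C5 reaches half of its change at 45% of that stretch. On the sequence: the blind forecast that C7-C5 would change before C9-C4 along the path does not hold: along the path C7-C5 and C9-C4 change together.

On the shape of the path: the forecast that the path would run in one stage holds: the path runs in one stage.

What remains is the product end, where I look once again at the two former ring bonds and at the energy. The calculation gives that at 99% of the stretch of the path in which the bonds change the electronic energy at B3LYP-D3(BJ)/def2-SVP in the gas phase is 58.2 kcal/mol above the minimum at the reactant end of the path, with C9-C4 at 2.90 Å (bond order 0.05), C7-C5 at 2.92 Å (0.05).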